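`N#C[C:2]#[N+:8][O-:9].CC[C:1]#[C:7]C(=O)OC`

The forecaster thought that the cyano group on C2 would make that whole molecule strongly electron-poor and lower its frontier orbitals. The step drawn here, read from left to right, is a 1,3-dipolar cycloaddition of a nitrile oxide to an alkyne. For my notes: partner A is `N#C[C:2]#[N+:8][O-:9]`, which bears C2, N8 and O9, and partner B is `CC[C:1]#[C:7]C(=O)OC`, which bears C1 and C7. In partner A, C2 carries the cyano group and is bonded to N8, and N8 is bonded to O9. N8 carries a formal positive charge and O9 a formal negative one. In partner B, C1 carries the ethyl group, C7 carries the ester group, and a triple bond joins the two. Two bonds form, C2-C1 and O9-C7, and the atoms C1, C2, N8, O9 and C7 end up in a ring of five atoms.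

The forecaster reasoned that partner B would also be electron-poor at C7, and that C1 would be its more nucleophilic end, but it had this polarity backwards, since the ester makes C1 the electrophilic end. It judged that acceptor groups on both partners would make the orbital match less than ideal. The barrier should then sit a bit above that of a nitrile oxide adding to a plain terminal alkene. It guessed a single figure for the climb from the preformed complex.

The forecaster then turned to the geometry of the saddle point. It reasoned that C2 would be the more electrophilic end of partner A and would lead in bond formation toward C1. O9 was expected to trail, with its bond to C7 forming later. The forecaster pictured a concerted but asynchronous transition state, with C2-C1 the shorter forming bond and O9-C7 the longer one. It reasoned that both forming bonds would still be far from their final lengths, and that the alkyne would be only modestly bent. It concluded that the transition state would be early, as should suit an exothermic ring-forming cycloaddition.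

Now to the calculation, and to the energy conventions I need for reading it. Unless something else is named, an energy here is an electronic energy at ωB97M-V/def2-TZVP on geometries from B3LYP-D3(BJ)/def2-SVP in the gas phase, and a barrier is counted from the complex of the two partners. For the height of the pass, the calculation gives a barrier in electronic energy above the complex of the two partners at ωB97M-V/def2-TZVP//B3LYP-D3(BJ)/def2-SVP in the gas phase that comes to 20.1 kcal/mol. The blind forecast of 13.0 kcal/mol for the barrier in electronic energy above the complex of the two partners at ωB97M-V/def2-TZVP//B3LYP-D3(BJ)/def2-SVP in the gas phase came out 7.1 kcal/mol too low. Next comes a -82.0 kcal/mol reaction energy in electronic energy between the minima at the two ends of the path at ωB97M-V/def2-TZVP//B3LYP-D3(BJ)/def2-SVP in the gas phase. The path runs in one stage.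

Geometry next, taking one forming bond at a time. The optimised structure has C2-C1 measuring 2.19 Å at the transition state. The forecast of 2.20 Å for C2-C1 came out 0.01 Å too long, which counts as a hit. The finished ring has C2-C1 measuring 1.43 Å at the product end of the path. On the oxygen side, the saddle point has O9-C7 measuring 2.41 Å at the transition state. The forecast of 2.42 Å for O9-C7 came out 0.01 Å too long, which counts as a hit. The ring then closes with O9-C7 measuring 1.35 Å at the product end of the path.

Lengths only tell part of the story, so I also want the electrons. Charges are IAO charges and bond orders are Wiberg bond orders in the IAO basis, at B3LYP-D3(BJ)/def2-SVP. Charges go in pairs, each atom at the reactant end beside the same atom at the saddle point. Partner A has a charge of -0.02 e on C2 at the reactant end of the path beside a charge of -0.01 e on C2 at the transition state, and its oxygen has a charge of -0.28 e on O9 at the reactant end of the path beside a charge of -0.23 e on O9 at the transition state. Partner B has a charge of 0.03 e on C1 at the reactant end of the path beside a charge of -0.02 e on C1 at the transition state, and its other alkyne carbon has a charge of -0.13 e on C7 at the reactant end of the path beside a charge of -0.06 e on C7 at the transition state. Counted over each whole molecule, partner A has taken up 0.04 e of charge at the transition state, and partner B has given up 0.04 e of charge at the transition state.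

Now the bond orders, starting with the new bonds. The bond order of O9-C7 at the transition state, 0.17, is smaller than that of C2-C1, 0.27. Along the path O9-C7 lags behind C2-C1. The bonds already present in the partners stand at the saddle point with N8-O9 with a bond order of 1.51 at the transition state, C2-N8 with a bond order of 1.98 and C1-C7 with a bond order of 2.49.

How far have the new bonds come? C2-C1 has covered 22% of the way to its product bond order, and O9-C7 has covered 15% of the way to its product bond order. On average the two forming bonds stand at 19% of their change in bond order. The calculation also assigns the step a synchronicity of 0.80 at the transition state.

One question remains: where on the path does the saddle point sit? The blind forecast that the transition state would be early holds: the saddle point is early.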